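In `O=c1o[cH:7][cH:2][cH:9][c:1]1C(F)(F)F.CO[C:5]#[C:8]C>>CO[C:5]1=[C:8](C)[C@@H:7]2OC(=O)[C@@:1]1(C(F)(F)F)[CH:9]=[CH:2]2`, C1 carries the trifluoromethyl group and is bonded to the carbonyl carbon of the ring, while C7 carries a hydrogen and is bonded to the ring oxygen. On the alkyne, C5 carries the methoxy group and C8 the methyl group. Two bonds must form: C1-C5 and C7-C8. C9-C2 rises to a double bond, C1-C9 and C2-C7 drop to single bonds, C5-C8 drops from a triple to a double bond, and a bridged lactone closes.

The step drawn here, read from left to right, is a Diels-Alder reaction of a 2-pyrone with an alkyne.

How high should the climb to the saddle point be? The forecaster reasoned that a pyrone would be a reluctant diene. It expected the ring to give up its delocalisation only at a cost. It thought an alkyne would lack the polarizability of an alkene. The forecaster argued that the methoxy group would only partly close the orbital gap. It expected the trifluoromethyl group on C1 to stand in the way of C1-C5.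

How much energy should the step release? The forecaster reasoned that two new sigma bonds in place of an alkyne pi bond would release a great deal. It expected the lost delocalisation of the pyrone and the bridged lactone with its quaternary carbon to eat into that gain.

What does the calculation say about the climb? As a convention, barriers are counted from the separated molecules; unless something else is named they are given in electronic energy, in the gas phase, at ωB97M-V/def2-TZVP//B3LYP-D3(BJ)/def2-SVP. The calculation gives the step a barrier of 21.3 kcal/mol in electronic energy above the separated molecules at ωB97M-V/def2-TZVP//B3LYP-D3(BJ)/def2-SVP in the gas phase. The blind forecast of 26.0 kcal/mol for the barrier in electronic energy above the separated molecules at ωB97M-V/def2-TZVP//B3LYP-D3(BJ)/def2-SVP in the gas phase was 4.7 kcal/mol too high.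

Does the answer depend on the starting point of the count? The two partners also form a complex, and that minimum is a zero of its own. The same saddle point carries a barrier of 28.0 kcal/mol in electronic energy above the complex of the two partners at ωB97M-V/def2-TZVP//B3LYP-D3(BJ)/def2-SVP in the gas phase. One further figure sets the two zeros side by side. Counted from the complex of the two partners the barrier in electronic energy at B3LYP-D3(BJ)/def2-SVP in the gas phase is 9.3 kcal/mol higher than counted from the separated molecules. Keep basis-set superposition in mind: with a double-zeta basis, partners that sit close use each other's basis functions, so the complex and the saddle point both come out a few kcal/mol too low relative to the separated molecules.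

What happens when only the method changes? Keeping the structures of the saddle point and of the minima on both sides as B3LYP-D3(BJ)/def2-SVP gave them, the barrier in electronic energy above the separated molecules in the gas phase is 15.3 kcal/mol at B3LYP-D3(BJ)/def2-SVP, 24.0 kcal/mol at B3LYP/6-31G(d), 19.4 kcal/mol at M06-2X/6-311+G(d,p), 23.0 kcal/mol at ωB97X-D/def2-TZVP and 21.3 kcal/mol at ωB97M-V/def2-TZVP. Taken one at a time, going from B3LYP-D3(BJ)/def2-SVP to B3LYP/6-31G(d)//B3LYP-D3(BJ)/def2-SVP, in electronic energy in the gas phase, raises the barrier, counted from the separated molecules, by 8.7 kcal/mol. In the same way, going from B3LYP-D3(BJ)/def2-SVP to M06-2X/6-311+G(d,p)//B3LYP-D3(BJ)/def2-SVP, in electronic energy in the gas phase, raises the barrier, counted from the separated molecules, by 4.1 kcal/mol. Then, going from B3LYP-D3(BJ)/def2-SVP to ωB97X-D/def2-TZVP//B3LYP-D3(BJ)/def2-SVP, in electronic energy in the gas phase, raises the barrier, counted from the separated molecules, by 7.7 kcal/mol.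

Where does the step lead? The path ends with a -38.0 kcal/mol reaction energy in electronic energy between the minima at the two ends of the path at ωB97M-V/def2-TZVP//B3LYP-D3(BJ)/def2-SVP in the gas phase. The path also shows a -32.5 kcal/mol reaction energy in electronic energy between the minima at the two ends of the path at B3LYP-D3(BJ)/def2-SVP in the gas phase. The two sides show a -44.8 kcal/mol reaction energy in electronic energy between the separate, relaxed molecules of the two sides at ωB97M-V/def2-TZVP//B3LYP-D3(BJ)/def2-SVP in the gas phase. The blind forecast of -20.0 kcal/mol for the reaction energy in electronic energy between the separate, relaxed molecules of the two sides at ωB97M-V/def2-TZVP//B3LYP-D3(BJ)/def2-SVP in the gas phase was 24.8 kcal/mol too high.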